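`[N-:7]=[N+:4]=[O:8].COc1ccccc1C[C:2]#[CH:6]`

The ring of atoms in which the bonds change at the saddle point has five members, N7, N4, O8, C6 and C2, and they come from two molecules: `[N-:7]=[N+:4]=[O:8].COc1ccccc1C[C:2]#[CH:6]>>COc1ccccc1C[c:2]1[n:7][n:4][o:8][cH:6]1`. As drawn, from left to right, this step is a 1,3-dipolar cycloaddition of nitrous oxide to an alkyne. Nitrous oxide is a chain of three atoms: N7 at one end with a formal negative charge, N4 in the middle with a formal positive charge, and O8 at the other end, with N4 doubly bonded to each neighbour. The alkyne is terminal: C6 bears a hydrogen, and C2, its triple-bonded neighbour, bears a methylene group. That methylene group links the alkyne to a benzene ring, and the ring carbon next to the point of attachment carries a methoxy group. Two bonds form: O8-C6, between the oxygen end of the chain and the hydrogen-bearing carbon, and N7-C2, between the nitrogen end and the carbon with the methylene group. The drawn double bonds O8-N4 and N4-N7 and the drawn triple bond C6-C2 become ring bonds. The product `COc1ccccc1C[c:2]1[cH:6][o:8][n:4][n:7]1` has a new five-membered ring of one oxygen, two nitrogens and two carbons, in which C6 bears a hydrogen and C2 the methylene group, and the formal charges are gone. In this class two molecules meet at the saddle point; its barriers here are measured from the separated molecules, at B3LYP-D3(BJ)/def2-SVP, on that level's own geometries and harmonic frequencies, each gas ideal at 1 atm, 298.15 K. To reach a free energy of activation the electronic barrier is corrected for zero-point energy, for thermal enthalpy and, through minus the temperature times its change, for entropy. A correction of +10.8 kcal/mol leads from this step's barrier of 22.6 kcal/mol in electronic energy to 33.4 kcal/mol in free energy. Taken alone the entropy term amounts to +10.8 kcal/mol; joining two freely moving molecules into one unit at the saddle point trades translation and rotation for vibration. The corrections of 119 counted steps of the class have a median of +11.0 kcal/mol; four fifths lie from +10.5 kcal/mol to +12.3 kcal/mol; the step told here lies inside that range. Adding 11.0 kcal/mol to the electronic barrier of each of these steps gave the one in free energy to within 1.3 kcal/mol in at least four cases in five: the margin to keep. Here: 33.6 kcal/mol by the sum, 33.4 kcal/mol by the calculation: 0.2 kcal/mol apart, inside the margin.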